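`COC[C:5](=O)[C@@:9]1(C)[CH:3]=[CH:6][CH:7]=[CH:8]1`

The five-membered carbon ring of the reactant holds C9, an atom with no hydrogen, which bears a methyl group and an acyl group. The carbonyl carbon of that acyl group is C5, which also carries the carbonyl oxygen and a methoxymethyl chain. Next to C9 in the ring stand C3 and C8, each with one hydrogen. C3 is doubly bonded to C6, C8 is doubly bonded to C7, and C6-C7 is the single bond that joins the two double bonds. The reaction as drawn is `COC[C:5](=O)[C@@:9]1(C)[CH:3]=[CH:6][CH:7]=[CH:8]1>>COC[C:5](=O)[C@@H:3]1[C:9](C)=[CH:8][CH:7]=[CH:6]1`. The step drawn here, read from left to right, is a [1,5]-sigmatropic shift of an acyl group around a cyclopentadiene ring.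

Comparing the two sides, C5-C3 forms and C5-C9 breaks, so the acyl group passes from C9 to its ring neighbour C3. C9 goes from four carbon neighbours to three and retains its methyl group, while C3 gains C5 and retains its hydrogen. The double bonds in the ring move as well: C3-C6 drops to a single bond and C7-C8 drops to a single bond, while C9-C8 rises to a double bond and C6-C7 rises to a double bond. The carbonyl group at C5 is drawn alike on both sides, and the ring keeps its five atoms. What the drawing leaves open is the course of these changes along the path and the height of the climb.

The path has a single stage. What follows is electronic energy at B3LYP-D3(BJ)/def2-SVP in the gas phase wherever nothing else is named, with each barrier counted from the minimum at the reactant end of the path. By bond order is meant the Wiberg bond order in the IAO basis, by charge the IAO charge. Where does the transition state lie? The transition state lies at 51% of the stretch of the path in which the bonds change. In the calculation, the two bonds at C5, C5-C3 and C5-C9, are the ones to read next. At 50% of the stretch of the path in which the bonds change the electronic energy at B3LYP-D3(BJ)/def2-SVP in the gas phase is 20.1 kcal/mol above the minimum at the reactant end of the path, with C5-C3 at 1.94 Å (bond order 0.39), C5-C9 at 1.90 Å (0.46). How high is the barrier? The calculation gives a barrier of 20.1 kcal/mol in electronic energy above the minimum at the reactant end of the path at B3LYP-D3(BJ)/def2-SVP in the gas phase. Beside it stands a barrier of 22.9 kcal/mol in electronic energy above the minimum at the reactant end of the path at ωB97M-V/def2-TZVP//B3LYP-D3(BJ)/def2-SVP in the gas phase. How far has the change in the bonds at C5 gone at the transition state? The two forming and breaking bonds have made 48% of their change in bond order at the transition state, on average: by that measure (under 40% early, over 60% late) it is central; where it lies on the way, in per cent of the stretch, is another measure.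

Then C5-C3 and C5-C9 are read again. At 97% of the stretch of the path in which the bonds change the electronic energy at B3LYP-D3(BJ)/def2-SVP in the gas phase is 3.1 kcal/mol above the minimum at the reactant end of the path, with C5-C3 at 1.57 Å (bond order 0.88), C5-C9 at 2.28 Å (0.07). The point at 97% of that stretch is not the path's end: its energy stands 6.2 kcal/mol above the minimum at the product end of the path. The step has a -3.1 kcal/mol reaction energy in electronic energy between the minima at the two ends of the path at B3LYP-D3(BJ)/def2-SVP in the gas phase.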